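How far along its path has `C[c:10]1[n:8][cH:9][cH:11][n:1][n:2]1.CS(=O)(=O)/[CH:5]=[CH:4]/C>>CS(=O)(=O)[C@@H:5]1[C@@:10]2(C)[N:8]=[CH:9][C@H:11]([N:1]=[N:2]2)[C@H:4]1C` got at its saddle point, and does that go with other steps of its kind?

Let us go through it slowly. Two bonds have to be made, C10-C5 and C11-C4, and every atom of the two reactants ends up in the one product. As drawn, from left to right, this step is a Diels-Alder reaction of an azine with an alkene.

Now take the two molecules in turn. The azine `Cc1nccnn1` is a six-membered ring of three nitrogens and three carbons. With its labels it reads `C[c:10]1[n:8][cH:9][cH:11][n:1][n:2]1`, so walking round the ring you meet C10, N8, C9, C11, N1 and N2. C10 stands between N8 and N2, with nitrogen on both sides, and it carries the methyl group. C11 stands between C9 and N1, with carbon on one side and nitrogen on the other, and it carries a hydrogen. Its neighbour C9 carries a hydrogen as well. Two ring atoms separate C10 from C11 on either way round the ring.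

The alkene `CS(=O)(=O)/[CH:5]=[CH:4]/C` has its double bond between C5 and C4. C5 carries the methylsulfonyl group, whose sulfur holds two oxygens and a methyl group, and C4 carries a methyl group. Each of these two carbons also has a hydrogen, and the two groups stand trans across the double bond as drawn. So C10, with its methyl group, is joined to C5, with its sulfonyl group, and C11, with its hydrogen, is joined to C4, with its methyl group.

Now look at the product, `CS(=O)(=O)[C@@H:5]1[C@@:10]2(C)[N:8]=[CH:9][C@H:11]([N:1]=[N:2]2)[C@H:4]1C`. C10 and C11 are bridgeheads, linked by three bridges of two atoms each: N8 and C9, N2 and N1, C5 and C4. Any two of these bridges make up a six-membered ring. Inside the old ring the bonds are redrawn. N2-N1 rises to a double bond, and N8-C9 rises to a double bond. C10-N2, N1-C11, C10-N8 and C9-C11 each drop to a single bond, and C5-C4 drops to a single bond. The product as drawn has stereocentres at C4, C5, C10 and C11, and each of the groups named above stays on its carbon.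

How far a bond has come means the share that it has made of its change in Wiberg bond order between the path's two ends; energies are electronic, at B3LYP-D3(BJ)/def2-SVP, in the gas phase, counted from the complex of the two partners. 30.0 kcal/mol up to the saddle point, -3.7 kcal/mol from end to end of the path. At the saddle point C10-C5 measures 2.18 Å (bond order 0.38) and C11-C4 measures 2.11 Å (bond order 0.41). There the two forming bonds have come 42% of their way on the mean; in its class, 422 steps computed alike, the median is 42% and eight of ten lie between 39% and 45%: this step lies inside that span. These steps split at their median reaction energy, -5.7 kcal/mol: the more downhill half has its saddle points at a median of 41%, the other half at 44%: in this class the bonds have come less far at the saddle points of the more downhill steps; this step is of the less downhill half. Three classes computed alike, in the order of their median reaction energies, each with that median and with the median of how far the bonds have come at its saddle points: a 1,3-dipolar cycloaddition of a nitrile oxide to a nitrile, 69 steps: -52.6 kcal/mol, 21%; a gas-phase addition of the O-H bond of a single water or alcohol molecule across a carbonyl oxide, 79 steps: -31.0 kcal/mol, 27%; this step's class, 422 steps: -5.7 kcal/mol, 42%. Within 3 points of the median of this step's class: there lie eight of ten or more of its steps, and so much a next step of the class has to allow for; less far the more downhill that next step is. For steps of this kind the more reliable ωB97M-V/def2-TZVP puts the reaction energy about 6 kcal/mol lower than B3LYP-D3(BJ)/def2-SVP does, which would make it about -10 kcal/mol for this step. At ωB97M-V/def2-TZVP the median reaction energy for this step's class would be about -12 kcal/mol in place of -5.7 kcal/mol.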